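Question: for the step `[CH:9]#[N+:4][CH2-:8].C[C:7](C1CC1)=[CH2:5]>>C[C@@:7]1(C2CC2)[CH:9]=[N:4][CH2:8][CH2:5]1`, which bonds change, and how high is the barrier?

Start with the partner `[CH:9]#[N+:4][CH2-:8]`, a chain of three heavy atoms. Its end C9 carries one hydrogen and is triply bonded to the nitrogen N4. N4 bears the positive formal charge and is joined by a single bond to C8, a methylene end with the negative formal charge. Neither end of this chain carries any group beyond its hydrogens.

The other partner, `[CH2:5]=[C:7](C)C1CC1`, is an alkene with two very different ends. C5 is a methylene end with two hydrogens. C7 carries a methyl group and a cyclopropyl group, and no hydrogen stands on it. The cyclopropyl ring has three carbons and appears unchanged in the product, and so does the methyl group.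

The product `C[C@@:7]1(C2CC2)[CH:9]=[N:4][CH2:8][CH2:5]1` shows how the ends pair up. The substituted carbon C7 is joined to the methine end C9, and the methylene C5 is joined to the methylene C8. Thus C9-C7 and C8-C5 form in the same step, and C7-C5 drops to a single bond. The product ring has five members: C7, C9, N4, C8 and C5. The triple bond of the chain stands in the product as a carbon-nitrogen double bond, and neither formal charge remains. C9 keeps its one hydrogen and is now the imine carbon of the ring, while N4 carries no hydrogen. C7 is a quaternary stereocentre holding the methyl group, the cyclopropyl group, C9 and C5.

That settles the bonds, and the height of the barrier comes next.

Energies are electronic, at B3LYP-D3(BJ)/def2-SVP; the barrier is counted from the complex of the two partners; each number in a solvent rests on single points at the gas-phase geometries and is set against the gas phase; 0.5 kcal/mol or less counts as about the same. For this step the calculation gives a barrier of 11.9 kcal/mol in the gas phase. The conductor-like model raises the barrier by 1.3 kcal/mol in acetonitrile and raises it by 0.7 kcal/mol in toluene. SMD raises the barrier by 0.9 kcal/mol in acetonitrile and raises it by 0.3 kcal/mol in toluene: the second counts as about the same as in the gas phase. Which of the two continuum models is used, the conductor-like one or SMD, moves the barrier by no more than 0.5 kcal/mol for either solvent. Charges are IAO charges. The labelled atoms are C9, N4 and C8 of the three-atom chain and C7 and C5 of the alkene: C9-C7 and C8-C5 form, and C7-C5 drops to a single bond. The labelled atoms bear 0.13 e less charge, whatever its sign, at the transition state than at the reactant end of the path. In every 100 steps computed alike whose labelled atoms bear over 0.10 e less charge, signs aside, at the transition state, acetonitrile in the conductor-like model lowers the barrier in 31, raises it in 33 and leaves it about the same in 36: this step belongs to the 33 with the higher barrier; in SMD acetonitrile raises this step's barrier.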